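Two bonds have to break in `COC(=O)[C:5]1=[C:2](F)[CH2:6][C:7](=[O:3])[CH2:1]1>>COC(=O)[C:5]([C:2](F)=[CH2:6])=[CH2:1].[C-:7]#[O+:3]`: C6-C7 and C1-C7. The step drawn here, read from left to right, is a cheletropic loss of carbon monoxide from a cyclic ketone to a diene. The reactant is a five-membered ring of C5, C2, C6, C7 and C1, with a ketone at C7, whose oxygen is O3, and a ring double bond between C5 and C2. The two ring neighbours of the ketone carbon, C6 and C1, are methylene groups. C2 bears a fluorine atom, and C5 bears a methyl ester group, attached through its carbonyl carbon. Loss of C7 with O3 opens the ring and gives two molecules. One is carbon monoxide, in which C7-O3, double in the ketone, is drawn as a triple bond, with a formal negative charge on C7 and a formal positive charge on O3. The other is an open-chain diene with two methylene ends, C6 and C1. C6-C2 rises to a double bond, and C5-C1 rises to a double bond. C2-C5 drops to a single bond. The level is B3LYP-D3(BJ)/def2-SVP throughout, and the kind of energy is electronic; the structures are the gas-phase ones throughout, and a solvent model is laid on them in single-point calculations; a barrier is counted from the reactant at its lowest located minimum. In the gas phase this step's barrier is 54.1 kcal/mol; in a conductor-like polarizable continuum model of acetonitrile it is 56.2 kcal/mol, a shift of +2.1 kcal/mol with the change of medium. Across the 453 steps counted in this class, a median shift of +1.9 kcal/mol is found, and a span of +1.0 kcal/mol to +2.4 kcal/mol for eight of ten; this step belongs to those counted and lies within that span. Should a further step of the class come up, add 1.9 kcal/mol to the value in the gas phase, and the result estimates that step's barrier in the conductor-like model of acetonitrile, plus or minus 0.9 kcal/mol, the farthest that the span runs from its median; the margin takes up the spread of the shift: how near a continuum model comes to a real solvent is another matter. Taking this step as the case, 54.1 kcal/mol plus 1.9 kcal/mol is 56.0 kcal/mol; in the conductor-like model of acetonitrile the calculation finds 56.2 kcal/mol; the gap, 0.2 kcal/mol, lies inside the margin; the barrier in the gas phase, left as it is, lies 2.1 kcal/mol from the value computed in the conductor-like model of acetonitrile.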